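The question asks which bonds change in `C[Si:1](C)(C)[N:9](c1cc(F)cc(F)c1)[CH:4]=[O:8]>>C[Si:1](C)(C)[O:8]/[CH:4]=[N:9]/c1cc(F)cc(F)c1` and how high the barrier of this step is. Si1-O8 has to be made and Si1-N9 has to be broken. As drawn, from left to right, this step is a 1,3-shift of a silyl group from nitrogen to oxygen.

The reactant, `C[Si:1](C)(C)[N:9]([CH:4]=[O:8])c1cc(F)cc(F)c1`, is a formamide with two substituents on its nitrogen. N9 carries three single bonds: one to the silicon Si1, one to the formyl carbon C4 and one to a carbon of a benzene ring. That six-membered ring has a fluorine atom at each of its two meta positions, counted from the carbon bonded to N9. Si1 bears three methyl groups in addition to N9, and all three methyl groups stay on it through the step. C4 bears one hydrogen and is double-bonded to O8, and O8 has no other neighbour in the reactant. The two atoms that hold the silicon on either side of the step, N9 and O8, are both bonded to C4, so Si1, N9, C4 and O8 form a chain of four atoms with silicon and oxygen at its ends. Four bonds change, and all of them lie among these four atoms. The benzene ring with its fluorine atoms, the methyl groups and the hydrogen on C4 keep their bonds.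

In the product, `C[Si:1](C)(C)[O:8]/[CH:4]=[N:9]/c1cc(F)cc(F)c1`, Si1-O8 is the new bond, N9-C4 rises to a double bond and C4-O8 drops to a single bond. O8 now bears the silicon and C4, and N9 bears C4 and the benzene ring alone.

The geometries come from B3LYP-D3(BJ)/def2-SVP; the barriers, electronic energies in the gas phase, count from the reactant at its lowest located minimum. At B3LYP/def2-SVP this step's barrier is 18.5 kcal/mol, at B3LYP-D3(BJ)/def2-SVP 19.8 kcal/mol: a move by +1.3 kcal/mol. Among the 92 steps of its class computed alike the median move is +1.0 kcal/mol; between +0.5 kcal/mol and +1.4 kcal/mol lie eight of ten: this step lies inside that span. For a next step of this class computed alike: add the class's median to the barrier at B3LYP/def2-SVP and allow for 0.5 kcal/mol: in eight of ten or more of these steps the sum lay that near the barrier at B3LYP-D3(BJ)/def2-SVP. For this step the sum is 19.5 kcal/mol and the barrier at B3LYP-D3(BJ)/def2-SVP 19.8 kcal/mol: 0.3 kcal/mol apart, within the allowance; taken as it is, the barrier at B3LYP/def2-SVP misses that at B3LYP-D3(BJ)/def2-SVP by 1.3 kcal/mol; this step is itself among the 92 steps counted.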